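Two groups share one ring carbon in the reactant, `C[C@:9]1(c2ccc(F)cc2)[CH:5]=[CH:6][O:2]1`: C9 carries a methyl group and a para-fluorophenyl group, and its two remaining bonds run to O2 and to C5. The neighbouring carbons C5 and C6 each carry one hydrogen and no other substituent, and O2 carries none. Taken as a whole, the molecule is a four-membered ring of three carbon atoms and one oxygen atom, with one carbon-carbon double bond inside the ring. The ring carbon that holds the methyl and fluorophenyl groups has four different substituents, and it is drawn as a stereocentre of one configuration. The fluorine stands on the benzene ring, opposite the carbon that joins that ring to the four-membered ring.

The reaction opens the four-membered ring. O2-C9 breaks, and the four ring atoms remain connected as an open chain. O2-C6 rises to a double bond, C5-C9 rises to a double bond, and C6-C5 drops to a single bond. No hydrogen moves and no atom joins or leaves the molecule, so the product is an isomer of the reactant.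

The product, `C/[C:9](c1ccc(F)cc1)=[CH:5]/[CH:6]=[O:2]`, is an open-chain unsaturated aldehyde. O2 is its carbonyl oxygen, C6 with its hydrogen is the aldehyde carbon, and C5 with its hydrogen is the carbon next to it. C9 is the other end of the carbon-carbon double bond and keeps both its groups, the methyl and the para-fluorophenyl. With three bonding partners, C9 is no longer a stereocentre. As drawn, the fluorophenyl group stands on the same side of the new double bond as C6, and the methyl group on the same side as the hydrogen of C5.

As drawn, this reaction is a four-electron ring opening of a 2H-oxete; a card of that class is counted over 30 such reactions that we have computed ourselves, each with a path that joins its two ends; all of them are computed here along the path that forms the new stereogenic double bond in the (Z) form, and have an aryl or hetaryl group as their varied group. A barrier counts from the minimum at the reactant end of the path; all energies are electronic, at ωB97M-V/def2-TZVP//B3LYP-D3(BJ)/def2-SVP in the gas phase. The card's median barrier is 29.4 kcal/mol, and eight of ten of its barriers lie between 26.4 kcal/mol and 31.3 kcal/mol. Tried on its own members, each left out in turn, the median of the others misses the calculated barrier by 1.8 kcal/mol on the mean; 53% of these estimates lie within two kcal/mol. Left out in its turn, this reaction is given 29.5 kcal/mol. The calculation gives a barrier of 25.7 kcal/mol. That lies under the lower end of the span of the card's middle eight tenths. At 3.8 kcal/mol too high, the estimate's miss is larger than the card's mean error of 1.8 kcal/mol. At the saddle point, O2-C9: between 2.04 Å and 2.08 Å in eight of ten of the card's reactions, 2.06 Å by the card's estimate, 2.09 Å in the calculation. The saddle point is late, judged by how far the bond changes have come.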